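How do I read this step from its structures, and what margin do I keep on its barrier?

Take the groups on the reacting atoms straight from the drawing: `C[C@:2]12[CH:5]=[CH:6][C@H:9]([C:10](=O)[O:8]1)[C:11](CO)=[CH:1]2>>C[c:2]1[cH:5][cH:6][cH:9][c:11](CO)[cH:1]1.O=[C:10]=[O:8]`. The step drawn here, read from left to right, is a retro-Diels-Alder loss of carbon dioxide from the bicyclic adduct of a 2-pyrone and an alkyne. In `C[C@:2]12[CH:5]=[CH:6][C@H:9]([C:10](=O)[O:8]1)[C:11](CO)=[CH:1]2`, C2 is a bridgehead carbon that bears a methyl group and is bonded to O8, C5 and C1. C9 is the other bridgehead; it bears one hydrogen and is bonded to C10, C6 and C11. Three two-atom bridges join C2 and C9. One is the lactone bridge of O8 and C10, where C10 carries the carbonyl oxygen. One is the double bond C5-C6. The third is the double bond C1-C11, where C11 bears a hydroxymethyl group and C1 bears a hydrogen.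

Two bonds break, C9-C10 and C2-O8, and the lactone bridge leaves as carbon dioxide, `O=[C:10]=[O:8]`, in which O8-C10 rises to a double bond. The remaining six carbons form the new benzene ring of `C[c:2]1[cH:5][cH:6][cH:9][c:11](CO)[cH:1]1`: C9-C6, C9-C11, C5-C2 and C2-C1 gain double-bond character, and the double bonds C6-C5 and C11-C1 become ring bonds. C2 now bears the methyl group as its one substituent, and C9 bears its hydrogen.

One level throughout, B3LYP-D3(BJ)/def2-SVP, gas phase, geometries and harmonic frequencies included; in this class one molecule passes through the saddle point; each barrier is taken from the reactant at its lowest located minimum. At absolute zero the vibrations still hold energy, the zero-point energy; its change up to the saddle point corrects the electronic barrier. For this step the calculation gives 10.7 kcal/mol in electronic energy and 9.5 kcal/mol with zero-point energy: its correction is -1.2 kcal/mol. 356 of this class's steps give a median correction of -1.7 kcal/mol; their middle four fifths span -1.9 kcal/mol to -1.5 kcal/mol; the step told here lies over that range. An estimate for a further step of the class: its electronic barrier with 1.7 kcal/mol taken off, give or take 0.2 kcal/mol; at least four counted steps in five bear that out. Tried on this step: 10.7 kcal/mol with 1.7 kcal/mol taken off comes to 9.0 kcal/mol; the calculation gives 9.5 kcal/mol: 0.5 kcal/mol off, outside the margin.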